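Two bonds have to be made and none broken in `CC[N+:5](=[CH2:2])[O-:6].CCS(=O)(=O)[C:1]#[N:4]>>CCS(=O)(=O)[C:1]1=[N:4][CH2:2][N:5](CC)[O:6]1`: N4 of the cyano group bonds to the methylene end C2, which forms C2-N4, and O6 bonds to the cyano carbon C1, which forms O6-C1. The left-hand molecule has three atoms in a row, C2, N5 and O6. C2 carries two hydrogens and is double-bonded to N5; N5 bears a formal positive charge and an ethyl group; O6 is single-bonded to N5 and bears a formal negative charge. The right-hand molecule has C1 triple-bonded to N4 and single-bonded to the sulfur of an ethylsulfonyl group, and that sulfur also bears two oxygens. As the new bonds form, C2-N5 drops to a single bond and N4-C1 drops to a double bond. The product has a new ring of five atoms. In it, C1 bears O6 and the sulfur beside its double bond to N4, and neither N5 nor O6 carries a formal charge.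

As drawn, this reaction is a 1,3-dipolar cycloaddition of a nitrone to a nitrile; a card (a summary in numbers, counted over reactions of one class) of that class is counted over 32 such reactions that we have computed ourselves; they all pair a nitrone with a cyanoformate ester, a carbamoyl cyanide, a sulfonyl cyanide or an N,N-disubstituted cyanamide. The level is ωB97M-V/def2-TZVP//B3LYP-D3(BJ)/def2-SVP in the gas phase, the energies are electronic, and a barrier counts from the separated molecules. From 3.2 kcal/mol to 12.9 kcal/mol run the middle eight tenths of the card's barriers; the median of all is 7.8 kcal/mol. For a member left out, the estimate by the others' median lies 3.6 kcal/mol from its calculated barrier on the mean; it comes within two kcal/mol for 19% of the members. The estimate for this reaction is 8.3 kcal/mol: the median of the members beside it. This reaction's barrier from the calculation itself is 4.0 kcal/mol. Among the card's barriers this one lies inside the span that holds eight of ten. The estimate missed by 4.3 kcal/mol, too high; that is larger than the card's mean error of 3.6 kcal/mol. At the saddle point, the card has C2-N4 between 1.98 Å and 2.14 Å in eight of ten reactions and estimates 2.06 Å; calculated: 2.09 Å; the card has O6-C1 between 1.76 Å and 1.98 Å in eight of ten reactions and estimates 1.83 Å; calculated: 1.80 Å.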